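Start with what the two paths share. They leave from one starting structure, `C[C@H:1]1[O:6][C:7](=O)[CH2:4][CH:5]=[C:9]1c1ccoc1`. It is a six-membered ring. I walk around it. C1 carries the methyl group and a hydrogen, and it is joined to O6. O6 is joined to C7, the carbonyl carbon. C7 is joined to C4, a methylene carbon. C4 is joined to C5. C5 is double-bonded to C9. C9 carries the furan ring and is joined back to C1.

Now the changes. Both paths lose carbon dioxide, `O=[C:7]=[O:6]`, in one step. C4-C7 breaks. C1-O6 breaks. That is two bonds lost, and the ring is gone. C5-C9 drops to a single bond. C4-C5 rises to a double bond. C9-C1 rises to a double bond. O6-C7 rises to a double bond. I check this list against both paths, and it is identical.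

The fork lies in the name of the alkene. One path is the E-alkene path, `C[C@H:1]1[O:6][C:7](=O)[CH2:4][CH:5]=[C:9]1c1ccoc1>>C/[CH:1]=[C:9](/c1ccoc1)[CH:5]=[CH2:4].O=[C:7]=[O:6]`, with `C=C/C(=C\C)c1ccoc1` as its diene. The other is the Z-alkene path, `C[C@H:1]1[O:6][C:7](=O)[CH2:4][CH:5]=[C:9]1c1ccoc1>>C/[CH:1]=[C:9](\c1ccoc1)[CH:5]=[CH2:4].O=[C:7]=[O:6]`, with `[CH2:4]=[CH:5]/[C:9](=[CH:1]/C)c1ccoc1` as its diene. In the E-alkene, the methyl group on C1 and the furan ring on C9 stand on opposite sides of that double bond. In the Z-alkene, they stand on the same side.

I write down what is open. How far has each breaking bond come at each transition state? How high is each barrier? What tells the two transition states apart? I take these one at a time, geometry before energy.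

For the bond changes, by bond order is meant the Wiberg bond order in the IAO basis, at B3LYP-D3(BJ)/def2-SVP. I begin with the E-alkene path. Its optimised structure has lengths of 1.80 Å for C4-C7 and 2.23 Å for C1-O6 at the E-alkene transition state. Which of the two breaking bonds has come further here? At the E-alkene transition state, C1-O6 is further along than C4-C7. I note that and move on.

Now the Z-alkene path, with the same two questions. Here the calculation finds lengths of 1.76 Å for C4-C7 and 2.21 Å for C1-O6 at the Z-alkene transition state. And which breaking bond has come further on this path? At the Z-alkene transition state, C1-O6 is further along than C4-C7. Where does each saddle point stand between its two ends? The transition state is central in both paths.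

The geometries are in hand, and I turn to energies. Unless something else is named, an energy here is an electronic energy at ωB97M-V/def2-TZVP on geometries from B3LYP-D3(BJ)/def2-SVP in the gas phase, and a barrier is counted from the reactant at its lowest located minimum. How high is each barrier? In the calculation, from the Z-alkene path to the E-alkene path the barrier in electronic energy above the reactant at its lowest located minimum at ωB97M-V/def2-TZVP//B3LYP-D3(BJ)/def2-SVP in the gas phase goes up by 7.3 kcal/mol, from 43.6 kcal/mol to 50.9 kcal/mol. Which path does that gap mark out? The Z-alkene path is favoured over the E-alkene path, of the paths computed. What about the two ends of each reaction, the separated products against the reactant? The reaction energy in electronic energy between the separate, relaxed molecules of the two sides at ωB97M-V/def2-TZVP//B3LYP-D3(BJ)/def2-SVP in the gas phase on the Z-alkene path, 5.3 kcal/mol, and that on the E-alkene path, 5.9 kcal/mol, are about the same.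

Next I go back to the saddle points and set them side by side. What differs between them? I begin with the breaking carbon-carbon bond. C4-C7 at the Z-alkene transition state, 1.76 Å, is shorter than that bond at the E-alkene transition state, 1.80 Å. And the other measures of progress? The two paths are about the same in the C1-O6 distance, the share of its change in bond order that C4-C7 has made and the share of its change in bond order that C1-O6 has made, all at the transition state.

One question remains, and I ask it of the barriers alone. What do they come to at the level of the geometries? The barrier in electronic energy above the reactant at its lowest located minimum at B3LYP-D3(BJ)/def2-SVP in the gas phase on the Z-alkene path, 38.4 kcal/mol, is lower than that on the E-alkene path, 44.9 kcal/mol.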